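The bonds to account for in `Fc1cc(F)cc([C:6]#[N+:8][S-:2])c1.C[C:5]#[C:4]Br>>C[c:5]1[c:6](-c2cc(F)cc(F)c2)[n:8][s:2][c:4]1Br` are C6-C5 and S2-C4, both new on the product side. As drawn, from left to right, this step is a 1,3-dipolar cycloaddition of a nitrile sulfide to an alkyne. The nitrile sulfide `Fc1cc(F)cc([C:6]#[N+:8][S-:2])c1` brings a chain of three atoms: C6 is joined by a triple bond to N8, and N8 by a single bond to S2. The formal positive charge stands on N8 and the formal negative charge on S2. C6 carries an aryl group, a phenyl ring with a fluorine atom at each of its two meta positions. The alkyne `C[C:5]#[C:4]Br` brings two atoms, C5 and C4, joined by a triple bond. C5 carries a methyl group and C4 a bromine atom, so the two ends of the alkyne differ. C6-C5 joins the aryl-bearing carbon to the methyl-bearing carbon, and S2-C4 joins the sulfur atom to the bromine-bearing carbon. The product `C[c:5]1[c:6](-c2cc(F)cc(F)c2)[n:8][s:2][c:4]1Br` is an isothiazole, a neutral five-membered ring that runs S2, N8, C6, C5, C4 and closes back to S2. No bond is gone on the product side. C6-N8 and C5-C4, triple bonds in the reactants, are ring bonds in the product, and a Kekulé drawing of the ring shows each of them as a double bond. The formal charges on N8 and S2 have no counterpart in the product. The comparison is of electronic energies in the gas phase; each reaction energy is taken between the separate, relaxed molecules of the two sides; the geometries come from B3LYP-D3(BJ)/def2-SVP and stay the same at both levels. At B3LYP/def2-SVP this step's reaction energy is -71.2 kcal/mol; at B3LYP-D3(BJ)/def2-SVP it is -81.3 kcal/mol: the reaction energy shifts by -10.1 kcal/mol. Over 396 counted steps of this class, the median shift is -8.8 kcal/mol, with eight of ten between -10.6 kcal/mol and -7.0 kcal/mol; this step is among those counted and lies inside that span. Given a further step of the class, the class's rule gives that step's reaction energy at B3LYP-D3(BJ)/def2-SVP as the one at B3LYP/def2-SVP less 8.8 kcal/mol, with a margin of 1.8 kcal/mol (how far that span reaches from its median); that margin is on the change of level alone. Worked on this step, -71.2 kcal/mol less 8.8 kcal/mol makes -80.0 kcal/mol, against -81.3 kcal/mol at B3LYP-D3(BJ)/def2-SVP; the two values lie 1.3 kcal/mol apart, inside the margin. On the same geometries the more reliable ωB97M-V/def2-TZVP gives this step a reaction energy of -89.3 kcal/mol.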